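Note to self, on losing sulfur dioxide from a ring: one skeleton, two alkene geometries out. The Z-alkene path starts from `O=[S:7]1(=O)[CH2:3][CH:8]=[CH:9][C@H:4]1c1ccccc1F` and the E-alkene path from `O=[S:7]1(=O)[CH2:3][CH:8]=[CH:9][C@@H:4]1c1ccccc1F`. The two drawings carry the same atoms and the same connections and part only in the handedness marked at C4. They are mirror images, and the hand drawn is arbitrary: either enantiomer can take either path. The ring has five atoms, one of them sulfur, and one carbon-carbon double bond.

Read the atoms off before anything else. S7 carries both oxygens. C3 is the methylene carbon on S7, and C4 is the other carbon on S7, the one bearing the fluorophenyl group, with the fluorine ortho to the point of attachment. C8 and C9 hold the ring's double bond.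

The whole change for the Z-alkene path is `O=[S:7]1(=O)[CH2:3][CH:8]=[CH:9][C@H:4]1c1ccccc1F>>O=[S:7]=O.Fc1ccccc1/[CH:4]=[CH:9]\[CH:8]=[CH2:3]`. C3-S7 breaks and C4-S7 breaks. C3-C8 rises to a double bond, C9-C4 rises to a double bond, and C8-C9 drops to a single bond. S7 leaves with its two oxygens as `O=S=O`. What stays behind is a chain of four carbons, C3, C8, C9 and C4, with the aryl group at its C4 end. The fork lies in the name: `[CH2:3]=[CH:8]/[CH:9]=[CH:4]\c1ccccc1F` on one path, `[CH2:3]=[CH:8]/[CH:9]=[CH:4]/c1ccccc1F` on the other. The letter in each name describes the double bond between C9 and C4.

Open questions, then. How long are the two bonds to sulfur at each transition state? How high is each barrier? Does anything at the two transition states differ, and if so, what?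

One convention for later reading: the charges are IAO charges and the bond orders are of Wiberg's kind, in the IAO basis, at B3LYP-D3(BJ)/def2-SVP.

Follow the Z-alkene path from the ring to its saddle point, watching the two bonds to sulfur. The optimised structure has C3-S7 at 2.22 Å and C4-S7 at 2.50 Å at the Z-alkene transition state. Side by side, C4-S7 at the Z-alkene transition state, 2.50 Å, is longer than C3-S7, 2.22 Å.

Now the same two bonds on the E-alkene path. Its saddle point has C3-S7 at 2.21 Å and C4-S7 at 2.41 Å at the E-alkene transition state. Set against each other, C3-S7 at the E-alkene transition state, 2.21 Å, is shorter than C4-S7, 2.41 Å.

Where along the path do these structures stand? The transition state is central in both paths.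

Next, how high. Barriers are counted from the reactant at its lowest located minimum; unless something else is named they are given in electronic energy, in the gas phase, at ωB97M-V/def2-TZVP//B3LYP-D3(BJ)/def2-SVP. Putting the pair side by side, going from the Z-alkene path to the E-alkene path lowers the barrier in electronic energy above the reactant at its lowest located minimum at ωB97M-V/def2-TZVP//B3LYP-D3(BJ)/def2-SVP in the gas phase by 4.5 kcal/mol, from 33.5 kcal/mol to 29.0 kcal/mol. As the calculation stands, the E-alkene path is favoured over the Z-alkene path, of the paths computed.

Each path also has an overall energy, with the ring on one side and sulfur dioxide plus the alkene on the other. Comparing the two, the reaction energy in electronic energy between the separate, relaxed molecules of the two sides at ωB97M-V/def2-TZVP//B3LYP-D3(BJ)/def2-SVP in the gas phase on the Z-alkene path, 15.4 kcal/mol, is higher than that on the E-alkene path, 13.5 kcal/mol.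

The barrier question once more, this time from the geometry step of the calculation: the barrier in electronic energy above the reactant at its lowest located minimum at B3LYP-D3(BJ)/def2-SVP in the gas phase on the E-alkene path, 15.5 kcal/mol, is lower than that on the Z-alkene path, 18.3 kcal/mol.

Where do the two saddle points part? Start with what they share: the two paths are about the same in the C3-S7 distance, the charge on C3, the charge on C4 and the charge on S7, all at the transition state. That leaves one bond to look at, the one from sulfur to the aryl-bearing carbon. In the computed structures, C4-S7 at the Z-alkene transition state, 2.50 Å, is longer than that bond at the E-alkene transition state, 2.41 Å.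

How does the barrier go with this distance in the pair?

In this pair the lower barrier in electronic energy above the reactant at its lowest located minimum at ωB97M-V/def2-TZVP//B3LYP-D3(BJ)/def2-SVP in the gas phase goes with the shorter C4-S7 distance at the transition state.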